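Two molecules, `COC(=O)C[C:4]#[N+:2][S-:8]` and `c1csc([CH:7]=[CH2:1])c1`, are the common starting point of both paths discussed here. The ester-bearing molecule has a chain of three atoms at its reactive end: C4 is joined to N2, and N2 is joined to S8, with a formal positive charge on N2 and a formal negative charge on S8. The vinyl molecule offers two alkene carbons: C7, which bears the thiophene ring, and C1, the methylene end. The fork lies in the question of which alkene carbon meets which end of the chain.

Two bonds form on each path. On the substituted carbon at sulfur path, C4-C1 and S8-C7 are the new bonds, and the product is `COC(=O)C[C:4]1=[N:2][S:8][C@@H:7](c2cccs2)[CH2:1]1`, with the thiophene ring on the ring carbon next to sulfur. On the substituted carbon at carbon path, C4-C7 and S8-C1 are the new bonds, and the product is `COC(=O)C[C:4]1=[N:2][S:8][CH2:1][C@H:7]1c1cccs1`, with the thiophene ring on the ring carbon next to the carbon that carries the ester chain. Both products hold a new five-membered ring. On both paths C1-C7 drops to a single bond and C4-N2 drops to a double bond. The two paths thus share their starting structures and their kinds of bond change, and they part over the pairing of the atoms.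

Three questions are open. How far have the new bonds come at each transition state? How high is each barrier? And in what do the two transition states differ? In what comes next, the bond orders are of Wiberg's kind, in the IAO basis and the charges are IAO charges, at B3LYP-D3(BJ)/def2-SVP.

For the route that joins C7 to S8, the optimised saddle point has C4-C1 at 2.19 Å and S8-C7 at 3.02 Å at the transition state of the substituted carbon at sulfur path. For the route that joins C7 to C4, the optimised saddle point has C4-C7 at 2.25 Å and S8-C1 at 2.62 Å at the transition state of the substituted carbon at carbon path. On the balance of the two new bonds in this second structure, S8-C1 and C4-C7 are about equally far along at the transition state of the substituted carbon at carbon path. As for the place of these structures along the reaction, the transition state is early in both paths.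

The heights come next. What follows is electronic energy at ωB97M-V/def2-TZVP on geometries from B3LYP-D3(BJ)/def2-SVP in the gas phase wherever nothing else is named, with each barrier counted from the separated molecules. Setting the two saddle points against the common start, from the substituted carbon at sulfur path to the substituted carbon at carbon path the barrier in electronic energy above the separated molecules at ωB97M-V/def2-TZVP//B3LYP-D3(BJ)/def2-SVP in the gas phase goes down by 2.5 kcal/mol, from 6.9 kcal/mol to 4.4 kcal/mol. The substituted carbon at carbon path is favoured over the substituted carbon at sulfur path, of the paths computed. That verdict belongs to ωB97M-V/def2-TZVP, and the levels tried divide on it, with a share of them naming the other path. On the level of the geometries, the barrier in electronic energy above the separated molecules at B3LYP-D3(BJ)/def2-SVP in the gas phase on the substituted carbon at sulfur path, 0.0 kcal/mol, and that on the substituted carbon at carbon path, -0.3 kcal/mol, are about the same.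

What of the two products? The reaction energy in electronic energy between the separate, relaxed molecules of the two sides at ωB97M-V/def2-TZVP//B3LYP-D3(BJ)/def2-SVP in the gas phase on the substituted carbon at sulfur path, -53.1 kcal/mol, and that on the substituted carbon at carbon path, -52.8 kcal/mol, are about the same.

The charges at the two saddle points are the remaining contrast. At the carbon of the chain, the charge on C4 at the transition state of the substituted carbon at sulfur path, 0.11 e, and that at the transition state of the substituted carbon at carbon path, 0.13 e, are about the same. On the alkene carbons, the calculation has C1 with a charge of -0.32 e at the transition state of the substituted carbon at sulfur path and C7 with a charge of -0.12 e. On the same two carbons of the rival structure, it has C7 with a charge of -0.17 e at the transition state of the substituted carbon at carbon path and C1 with a charge of -0.28 e. The atom at the other end of the chain is the next to ask about. The charge on S8 at the transition state of the substituted carbon at carbon path, 0.05 e, is more positive than that at the transition state of the substituted carbon at sulfur path, -0.02 e.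

Does the charge on S8 at the transition state go along with the barrier in this pair?

In this pair the lower barrier in electronic energy above the separated molecules at ωB97M-V/def2-TZVP//B3LYP-D3(BJ)/def2-SVP in the gas phase goes with the more positive charge on S8 at the transition state.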